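`CCC[C:5]1=[C:3](C#N)[C:8](=[O:2])[C:7](=[O:6])[O:1]1>>CCC[C:5]([C:3](C#N)=[C:8]=[O:2])=[O:1].[C-:7]#[O+:6]`

`N#C[C:3]1=[C:5](Oc2ccccc2)[O:1][C:7](=[O:6])[C:8]1=[O:2]>>N#C[C:3]([C:5](Oc1ccccc1)=[O:1])=[C:8]=[O:2].[C-:7]#[O+:6]`

Read from left to right, both reactions drawn here are of one class: each is a loss of carbon monoxide from a furan-2,3-dione to an alpha-oxoketene.

The single change between the two structures lies on C5: the propyl member carries a propyl group there, joined through carbon, and the phenoxy member carries a phenoxy group, joined through its oxygen. Each reactant is a five-membered ring of four carbons and one oxygen. Within that ring, O1 links C5 to C7, C7 carries the carbonyl oxygen O6, C8 carries the carbonyl oxygen O2, and C3 bears a cyano group and is double-bonded to C5.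

In both members two bonds break, O1-C7 and C7-C8, and C7 leaves with O6 as carbon monoxide. In the open chain that remains, O1-C5 rises to a double bond, C3-C5 drops to a single bond and C8-C3 rises to a double bond; in the carbon monoxide, C7-O6 rises to a triple bond. The changed group stands on neither breaking bond. Its carbon, C5, is next to O1, an atom of a breaking bond; no bond at C5 breaks or forms, and C5 is the atom that becomes the carbonyl carbon of the product. C3 keeps its cyano group and now bears the ketene unit of C8 and O2. In the propyl member C5 is the carbonyl carbon of a ketone, and in the phenoxy member that of a phenyl ester.

The numbers compared are electronic energies at B3LYP-D3(BJ)/def2-SVP; at 1.0 kcal/mol or less a gap counts as too close to call; for either member a barrier is the height above the reactant at its lowest located minimum; both media use one set of geometries, optimised in the gas phase.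

In the gas phase, the propyl member has a barrier of 28.5 kcal/mol and the phenoxy member one of 19.0 kcal/mol; the phenoxy member's is the lower by 9.5 kcal/mol.

The propyl member comes to a barrier of 30.4 kcal/mol in a conductor-like polarizable continuum model of toluene, the phenoxy member to one of 20.8 kcal/mol; the gap is 9.6 kcal/mol, and the lower barrier is the phenoxy member's.

From the gas phase to the conductor-like model of toluene the propyl member's barrier moves by +1.9 kcal/mol and the phenoxy member's by +1.8 kcal/mol: the gap (the phenoxy member's barrier less the propyl member's) goes from -9.5 kcal/mol to -9.6 kcal/mol and so moves by 0.1 kcal/mol.

Among 365 counted pairs that 258 reactions of the class form, the sizes of the moves have these medians: 1.6 kcal/mol for a barrier, 0.2 kcal/mol for a gap; for eight of ten gaps the move is 0.5 kcal/mol or less; of the 208 pairs whose gap is called in the gas phase, the order in the conductor-like model of toluene is the same in 197, the reverse in none and too close to call in 11; this pair is among those counted.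

When a further pair of the class is taken up, carry the gap over from the gas phase to the conductor-like model of toluene unchanged and allow 0.5 kcal/mol, which covers eight cases of ten; the barriers themselves move at least twice as far: 1.6 kcal/mol in the median against 0.2 kcal/mol; how true the continuum model is lies outside these numbers.

For this pair the gap's move is 0.1 kcal/mol: within the 0.5 kcal/mol that covers eight cases of ten; the phenoxy member has the lower barrier in the gas phase and in the conductor-like model of toluene alike: the order holds.

How often such an estimate holds was counted on some computed cases of the class; for further cases it may hold less often.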